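`CCC/[C:5](C)=[S+:9]/[O-:2].OC[C:6]#[CH:4]`

Both reactions start from the same molecule, `CCC/[C:5](C)=[S+:9]/[O-:2]`. C5 carries a methyl group and a propyl chain, and it is double-bonded to S9, which holds O2. S9 bears the formal positive charge and O2 the formal negative charge. The other partner in both reactions has a triple bond between C6 and C4, with a hydrogen on C4. In both, C5-C6 and O2-C4 form, and a ring of five atoms closes: C5, S9, O2, C4, C6. C5-S9 drops to a single bond, and a double bond joins C6 and C4 in the product.

What differs is the group on C6. The hydroxymethyl member runs as `CCC/[C:5](C)=[S+:9]/[O-:2].OC[C:6]#[CH:4]>>CCC[C@:5]1(C)[S:9][O:2][CH:4]=[C:6]1CO`. The trifluoromethyl member runs as `CCC/[C:5](C)=[S+:9]/[O-:2].FC(F)(F)[C:6]#[CH:4]>>CCC[C@@:5]1(C)[S:9][O:2][CH:4]=[C:6]1C(F)(F)F`. The exchanged group is attached to an atom that gains a bond: C6 gains C5-C6. C4, at the other end of the triple bond, carries its hydrogen in both reactions. What does the exchange do to the barrier? What does it do to the new bonds, to the charges on the carbons of the triple bond, and to where the step ends?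

The barrier comes first. Energies are given in electronic energy at ωB97M-V/def2-TZVP//B3LYP-D3(BJ)/def2-SVP in the gas phase and a barrier is counted from the separated molecules, unless something else is named. In the calculation, going from the trifluoromethyl member to the hydroxymethyl member raises the barrier in electronic energy above the separated molecules at ωB97M-V/def2-TZVP//B3LYP-D3(BJ)/def2-SVP in the gas phase by 5.5 kcal/mol, from 19.5 kcal/mol to 25.0 kcal/mol. The geometry optimisation has its own pair of barriers: the barrier in electronic energy above the separated molecules at B3LYP-D3(BJ)/def2-SVP in the gas phase for the trifluoromethyl member, 9.0 kcal/mol, is lower than that for the hydroxymethyl member, 15.2 kcal/mol.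

What does each transition state look like? Charges are IAO charges and bond orders are Wiberg bond orders in the IAO basis, at B3LYP-D3(BJ)/def2-SVP. The transition state is early in both members, and in each the reacting atoms form a ring of five atoms.

How far have the new bonds come? The group stands on C6. The bond to ask about next is C5-C6, and then O2-C4. C5-C6 and O2-C4 are about equally far along at the transition state of the hydroxymethyl member. The two members are about the same in the mean share of their change in bond order that the two forming bonds have made and the charge on O2, all at the transition state.

How evenly do the bonds change in each member? The synchronicity at the transition state of the hydroxymethyl member, 0.98, is larger than that at the transition state of the trifluoromethyl member, 0.90.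

Where does each step end? Both reactions close the ring of five atoms. The reaction energy in electronic energy between the separate, relaxed molecules of the two sides at ωB97M-V/def2-TZVP//B3LYP-D3(BJ)/def2-SVP in the gas phase for the hydroxymethyl member, -49.3 kcal/mol, is higher than that for the trifluoromethyl member, -56.1 kcal/mol.

What remains is the charge on the two carbons of the triple bond. Start with the atom that bears the group: the charge on C6 at the transition state of the hydroxymethyl member, -0.12 e, is more positive than that at the transition state of the trifluoromethyl member, -0.19 e. Then comes the atom that bears the hydrogen: the charge on C4 at the transition state of the hydroxymethyl member, -0.13 e, is more negative than that at the transition state of the trifluoromethyl member, -0.06 e.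

Does the charge on C4 go along with the barrier here?

In this pair the lower barrier in electronic energy above the separated molecules at ωB97M-V/def2-TZVP//B3LYP-D3(BJ)/def2-SVP in the gas phase goes with the less negative charge on C4 at the transition state.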